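Student: In the step `[H]/N=[C:7](/C[CH:6]=[O:8])[N:1]=O>>[H]/N=[C:7]1/C[CH:6]1[O:8][N:1]=O`, which has come furthest at the transition state: the bond between the imine carbon and the nitroso nitrogen, the new carbon-carbon bond of the ring, or the new bond from the aldehyde oxygen to the nitroso nitrogen?

Tutor: The reactant is an open chain with an imine carbon that bears a nitroso group and, across a methylene group, an aldehyde. The product is a three-membered carbon ring with the imine outside it and a nitrite ester on the ring. C7-C6 forms, N1-O8 forms, and C7-N1 breaks.

In the order reactant end of the path, transition state, product end, the bonds that change have these Wiberg orders (IAO basis, at B3LYP-D3(BJ)/def2-SVP): C7-C6 0.00, 0.55, 0.95; N1-O8 0.00, 0.47, 1.00; C7-N1 0.98, 0.24, 0.01; C6-O8 1.94, 1.31, 0.95.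

The nitroso group leaves the imine carbon and arrives at the aldehyde oxygen, and of the bonds that form or break, C7-N1, which breaks, has come furthest at the transition state, 76% of its change in bond order, and N1-O8, which forms, least, 47%.

A synchronicity of 1 would mean that the bonds that form or break (C7-C6, N1-O8 and C7-N1) have all gone through the same share of their change in bond order at the transition state; it is 0.87, and the bonds that only change their order are not counted in it.

Again reactant end, transition state, product end of the path: the labelled atoms' IAO charges, at B3LYP-D3(BJ)/def2-SVP, in e: C7 0.24, 0.13, 0.16; N1 0.06, 0.20, 0.24; O8 -0.37, -0.41, -0.28; C6 0.28, 0.14, 0.02.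

C6 is the aldehyde carbon, next to the methylene group, and it becomes a ring carbon bearing the nitrite oxygen; among the labelled atoms C6 has become more negative by 0.14 e on the way to the transition state, more than any other.

N1 is the nitrogen of the nitroso group, doubly bonded to its own oxygen on both sides of the drawing; on the way to the transition state N1 has become more positive by 0.14 e: the largest such shift among the labelled atoms.

Reactant end of the path, transition state, product end: in that order, the sum of the Wiberg orders of the changing bonds that end at one atom: C6 (C7-C6 and C6-O8): 1.94, 1.86, 1.90, all three within 0.10 of each other; N1 (N1-O8 and C7-N1): 0.98, 0.71, 1.01, the transition state's the lowest of the three.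

With C7, N1, O8 and C6 as a ring of four reacting atoms at the transition state, the calculation gives a barrier of 70.2 kcal/mol in electronic energy above the minimum at the reactant end of the path at ωB97M-V/def2-TZVP//B3LYP-D3(BJ)/def2-SVP in the gas phase.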